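Question: for the rearrangement `CN[CH:9]1[O:5][CH:7]1N>>CN[C:9](=[O:5])[CH2:7]N`, how high is the barrier, how long are the breaking bonds at the saddle point, and where on the path does that saddle point lie?

The forecaster could see the two drawn structures, the list of bonds that change, and the level and medium asked for. It could see no energy, no optimised geometry, no charge and no bond order. The structures themselves say a good deal. The reactant `CN[CH:9]1[O:5][CH:7]1N` is a three-membered ring made of C9, O5 and C7. C9 carries the methylamino group and the hydrogen H9, and C7 carries the amino group. In the product `CN[C:9](=[O:5])[CH2:7]N` the ring is gone. C7-O5 breaks, C9-H9 breaks, C7-H9 forms, and C9-O5 rises to a double bond. H9 therefore moves from one ring carbon to its neighbour, while O5 stays on C9 as a carbonyl oxygen. The reacting atoms H9, C9, O5 and C7 form a ring of four atoms at the transition state.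

From this the forecaster reasoned as follows. It expected the opening of the ring and the shift of the hydrogen to belong to a single event. The forecaster argued that positive charge would build up on C7 as C7-O5 stretches, and that the lone pair of the amino nitrogen on C7 would support this charge. It reasoned that the methylamino nitrogen would help in the same way at C9, as this carbon takes on carbonyl character. The forecaster concluded that the hydrogen would need to move only once the ring had loosened. The barrier should then be eased by both nitrogen atoms, yet the forecaster thought that it would stay considerable, because a hydrogen would have to migrate in the gas phase with no acid to help. The forecaster judged that the step would release much energy, since a small ring would be traded for an amide. On the strength of this release and of the supported charge, it expected an early transition state. There C7-O5 should be stretched but still not severed, and C9-H9 should be lengthened only somewhat beyond a normal bond.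

Now to the calculation, beginning with the geometry. The oxygen bond comes up for inspection at both places on the path. The optimised ring has C7-O5 at 1.46 Å at the reactant end of the path, and the saddle point has C7-O5 at 2.43 Å at the transition state. The forecast of 2.05 Å for C7-O5 is 0.38 Å shorter than the calculated value.

The bond from C9 to the migrating hydrogen is the next to look at. The starting value is C9-H9 at 1.11 Å at the reactant end of the path, and the saddle point shows C9-H9 at 1.19 Å at the transition state. On this length, the forecast of 1.28 Å for C9-H9 is 0.09 Å longer than the calculated value and counts as a hit. The new bond can be set beside it: C7-H9 at the transition state, 1.94 Å, is longer than C9-H9, 1.19 Å.

How far has each bond come? For what follows, charges are IAO charges and bond orders are Wiberg bond orders in the IAO basis, at B3LYP-D3(BJ)/def2-SVP. By that measure C7-O5 has made 89% of its change in bond order at the transition state, while C9-H9 has made 19% of its change in bond order. For the bond to C7, C7-H9 has made 9% of its change in bond order. Over all of them, the three forming and breaking bonds have made 39% of their change in bond order on average. As to the place of the saddle point on the path, the blind forecast that the transition state would be early holds: the saddle point is early.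

The sequence along the whole path is a separate matter. The path runs in one stage. Within it, along the path C7-O5 changes before C9-H9, and along the path C9-H9 and C7-H9 change together. The saddle point carries a single imaginary frequency of 292i cm-1, and C7-H9 makes up 92% of the stretching of the three forming and breaking bonds in the imaginary mode.

What remains is the energy. As a convention, the level is ωB97M-V/def2-TZVP//B3LYP-D3(BJ)/def2-SVP in the gas phase and the energies are given in electronic energy, unless something else is named; a barrier is counted from the minimum at the reactant end of the path. The two ends of the path are separated by a -28.3 kcal/mol reaction energy in electronic energy between the minima at the two ends of the path at ωB97M-V/def2-TZVP//B3LYP-D3(BJ)/def2-SVP in the gas phase. The climb to the saddle point comes out as a 32.1 kcal/mol barrier in electronic energy above the minimum at the reactant end of the path at ωB97M-V/def2-TZVP//B3LYP-D3(BJ)/def2-SVP in the gas phase. The blind forecast of 28.0 kcal/mol for the barrier in electronic energy above the minimum at the reactant end of the path at ωB97M-V/def2-TZVP//B3LYP-D3(BJ)/def2-SVP in the gas phase lies 4.1 kcal/mol under the calculated value.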